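`C[CH:2]=O.O=[C:8](O)[NH2:6]`

Four atoms make up the ring in which the bonds change at the saddle point: C2, H2, C8 and N6. In `C[CH:2]=O` the carbonyl carbon C2 carries the hydrogen H2. In `O=[C:8](O)[NH2:6]` the carbonyl carbon C8 carries the amino nitrogen N6. The products are `C[C:2](=O)[NH2:6]` and `O=[CH:8]O`.

Which bonds have to change to get there? The two carbonyl carbons exchange their partners. C2-H2 breaks and C8-N6 breaks. C2-N6 forms and H2-C8 forms. The methyl group on C2 and the hydroxyl group on C8 stay where they are drawn.

At which level were the structures found? The saddle point and the minima on both sides were optimised at B3LYP-D3(BJ)/def2-SVP in the gas phase. Every other level named below is a single point on those structures.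

How are the energies counted? The convention comes ahead of the numbers: unless something else is named, an energy here is an electronic energy at B3LYP-D3(BJ)/def2-SVP in the gas phase, and a barrier is counted from the separated molecules.

How high is the barrier at the geometry's own level? For the exchange the calculation finds a barrier of 56.4 kcal/mol in electronic energy above the separated molecules at B3LYP-D3(BJ)/def2-SVP in the gas phase.

What does the barrier come to once the dispersion term is left out? The single points yield a barrier of 61.2 kcal/mol in electronic energy above the separated molecules at B3LYP/def2-SVP//B3LYP-D3(BJ)/def2-SVP in the gas phase.

What do the two remaining levels give? The one brings a barrier of 62.1 kcal/mol in electronic energy above the separated molecules at M06-2X/def2-TZVP//B3LYP-D3(BJ)/def2-SVP in the gas phase. The other brings a barrier of 62.0 kcal/mol in electronic energy above the separated molecules at ωB97M-V/def2-TZVP//B3LYP-D3(BJ)/def2-SVP in the gas phase.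

What lies between the two sides of the equation? At the geometry's own level the products are reached with a reaction energy in electronic energy between the separate, relaxed molecules of the two sides at B3LYP-D3(BJ)/def2-SVP in the gas phase that comes to -3.7 kcal/mol. The next level has a reaction energy in electronic energy between the separate, relaxed molecules of the two sides at B3LYP/def2-SVP//B3LYP-D3(BJ)/def2-SVP in the gas phase that comes to -3.4 kcal/mol. Then comes a reaction energy in electronic energy between the separate, relaxed molecules of the two sides at M06-2X/def2-TZVP//B3LYP-D3(BJ)/def2-SVP in the gas phase that comes to -3.3 kcal/mol. The fourth level has a reaction energy in electronic energy between the separate, relaxed molecules of the two sides at ωB97M-V/def2-TZVP//B3LYP-D3(BJ)/def2-SVP in the gas phase that comes to -3.5 kcal/mol.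

What is the share of the dispersion term in the barrier? In the computed numbers, at B3LYP-D3(BJ)/def2-SVP, in electronic energy, the D3(BJ) dispersion term lowers the barrier, counted from the separated molecules, by 4.7 kcal/mol.

Which way, and by how much, does each of the two remaining levels stand against the geometry's own? For the one, in electronic energy in the gas phase, the change from B3LYP-D3(BJ)/def2-SVP to M06-2X/def2-TZVP//B3LYP-D3(BJ)/def2-SVP raises the barrier, counted from the separated molecules, by 5.6 kcal/mol. For the other, in electronic energy in the gas phase, the change from B3LYP-D3(BJ)/def2-SVP to ωB97M-V/def2-TZVP//B3LYP-D3(BJ)/def2-SVP raises the barrier, counted from the separated molecules, by 5.6 kcal/mol.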